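In `C[CH:7]=[CH2:9]` the double bond runs between C7, which bears a methyl group and one hydrogen, and C9, a methylene end with two hydrogens. The partner `O[C:6]1([OH:5])N[CH2:3]1` is a three-membered ring of C3, C6 and a nitrogen. C3 is a methylene carbon, the nitrogen bears one hydrogen, and C6 carries two hydroxyl groups, one of them made up of O5 and H5. The step as drawn is `C[CH:7]=[CH2:9].O[C:6]1([OH:5])N[CH2:3]1>>C[CH:7]([CH3:9])[CH2:3]N[C:6](O)=[O:5]`. The steps of its class are taken from two public data sets and computed anew: those in which the same pattern of bonds between the same elements forms, breaks and changes in order.

Two bonds form in this step and two break. On the ring side, C3-C6 breaks, and this opens the three-membered ring. The nitrogen keeps its bonds to C3 and to C6, so these two carbons are now linked only through that nitrogen. On the hydroxyl group at C6, O5-H5 breaks, and C6-O5 rises to a double bond. On the alkene side, C9-H5 forms, so H5 ends up on the methylene end, and C7-C3 forms, which joins the former ring carbon to the alkene carbon that bears the methyl group. C7-C9 drops to a single bond. At the saddle point the reacting atoms form a ring of six atoms: H5, O5, C6, C3, C7 and C9.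

The product `C[CH:7]([CH3:9])[CH2:3]N[C:6](=[O:5])O` is an open chain. Its new carbon-carbon bond makes C7 a branching point that bears the original methyl group, a second methyl group in the form of C9, one hydrogen, and C3. C6 now bears a carbonyl oxygen, O5, along with the other hydroxyl group and the nitrogen.

Gas phase, electronic energies, barriers from the separated molecules; the geometries come from B3LYP-D3(BJ)/def2-SVP. 42.2 kcal/mol at M06-2X/def2-TZVP, 41.7 kcal/mol at ωB97M-V/def2-TZVP: this step's barrier moves by -0.5 kcal/mol between the two. In its class, 68 steps computed alike, the same change comes to -0.3 kcal/mol in the median and to between -1.1 kcal/mol and +1.4 kcal/mol in eight of ten: this step lies inside that span. Between M06-2X/def2-TZVP and ωB97M-V/def2-TZVP the class's median move is small, -0.3 kcal/mol: on a next step of this class computed alike it is the allowance that counts: 1.7 kcal/mol around the barrier at M06-2X/def2-TZVP with the median added, as in eight of ten or more of these steps. For this step too the sum came within the allowance: 41.9 kcal/mol, 0.2 kcal/mol from its barrier at ωB97M-V/def2-TZVP; without the median added the miss is 0.5 kcal/mol; this step is itself among the 68 steps counted.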